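`c1ccc([N+:4](=[CH2:2])[O-:6])cc1.O=C[CH:1]=[CH2:7]`

Five atoms make up the ring in which the bonds change: C2, N4 and O6 of one partner, C1 and C7 of the other. Written with its labels, the reaction is `c1ccc([N+:4](=[CH2:2])[O-:6])cc1.O=C[CH:1]=[CH2:7]>>O=C[C@H:1]1[CH2:2][N:4](c2ccccc2)[O:6][CH2:7]1`. As drawn, from left to right, this step is a 1,3-dipolar cycloaddition of a nitrone to an alkene.

One partner, `[CH2:2]=[N+:4]([O-:6])c1ccccc1`, has a phenyl ring on N4, which carries a positive formal charge; N4 is double-bonded to the methylene carbon C2 and singly bonded to O6, which carries a negative formal charge. The other partner, `[CH2:7]=[CH:1]C=O`, has a formyl group on C1, and C1 is double-bonded to the terminal carbon C7. In the product, `O=C[C@@H:1]1[CH2:7][O:6][N:4](c2ccccc2)[CH2:2]1`, C1 still bears the formyl group, N4 still bears the phenyl ring, and the five atoms are closed into a ring. Two bonds form, C2-C1 and O6-C7. C2-N4 drops to a single bond, and C1-C7 drops to a single bond. The transition state of this path is endo, with the formyl group as the reference group, and s-trans.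

Energies and bond orders come in from here on. What follows is electronic energy at B3LYP-D3(BJ)/def2-SVP in the gas phase, with each barrier counted from the complex of the two partners, wherever nothing else is named. By bond order is meant the Wiberg bond order in the IAO basis. Near the reactant end the atoms to look at are C2 and C1, and O6 and C7. Which distances separate them there? At 4% of the stretch of the path in which the bonds change, the electronic energy at B3LYP-D3(BJ)/def2-SVP in the gas phase is 2.8 kcal/mol above the complex of the two partners, with C2-C1 at 2.74 Å (bond order 0.06), O6-C7 at 2.45 Å (0.11).

The next thing to place is the saddle point between the two ends of the path. Where does the transition state lie? 48% of the stretch of the path in which the bonds change lies before the transition state. Early or late is judged here by the bond orders: on average the two forming bonds have come 36% of their way at the transition state (early under 40%, late over 60%), which makes it early; the place on the way, in per cent of the stretch, is a second measure.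

That leaves its height. How high is the barrier? The calculation gives a barrier that comes to 8.5 kcal/mol in electronic energy above the complex of the two partners at B3LYP-D3(BJ)/def2-SVP in the gas phase. Right beside it stands a barrier that comes to 11.4 kcal/mol in electronic energy above the complex of the two partners at ωB97M-V/def2-TZVP//B3LYP-D3(BJ)/def2-SVP in the gas phase. The path has a single stage.

Beyond the transition state, the atoms to watch remain C2 with C1 and O6 with C7. How close have they come at the next point of the path? At 77% of the stretch of the path in which the bonds change, the electronic energy at B3LYP-D3(BJ)/def2-SVP in the gas phase is 1.3 kcal/mol below the complex of the two partners, with C2-C1 at 1.93 Å (bond order 0.69), O6-C7 at 1.73 Å (0.74). The path goes on beyond the point at 77% of that stretch: the energy there is still 22.3 kcal/mol above the minimum at the product end of the path. The step has a reaction energy of -23.6 kcal/mol in electronic energy between the minima at the two ends of the path at B3LYP-D3(BJ)/def2-SVP in the gas phase.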